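`CC(=O)[C:2](C)=[N+:6]=[N-:8].CC/[CH:9]=[N:7]/C`

The ring in which the bonds change holds five atoms at the saddle point, C2, N6, N8, N7 and C9, and the step as drawn is `CC(=O)[C:2](C)=[N+:6]=[N-:8].CC/[CH:9]=[N:7]/C>>CC[C@@H:9]1[C@:2](C)(C(C)=O)[N:6]=[N:8][N:7]1C`. The step drawn here, read from left to right, is a 1,3-dipolar cycloaddition of a diazo compound to an imine. What can be read from the structures alone? C2 carries a methyl group and an acetyl group and is bonded to N6, and N8 is the terminal nitrogen of the diazo unit. C9 is the imine carbon with its ethyl group, and N7 bears a methyl group. C2-C9 forms and N8-N7 forms. C2-N6 drops to a single bond, and C9-N7 drops to a single bond.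

None of this gives an energy, and a careful reader first asks where the structures come from. The saddle point and the minima on both sides were optimised at B3LYP-D3(BJ)/def2-SVP in the gas phase, and each other level here is a single point on those structures. How high is the barrier at the level of the optimisation? How far does the number differ at each other level, and what happens to the reaction energy?

What follows is electronic energy at B3LYP-D3(BJ)/def2-SVP in the gas phase, with each barrier counted from the separated molecules, wherever nothing else is named. The level of the optimisation itself gives a 21.6 kcal/mol barrier at B3LYP-D3(BJ)/def2-SVP in the gas phase, in electronic energy, above the separated molecules. For the step as a whole, the calculation has a -17.9 kcal/mol reaction energy at B3LYP-D3(BJ)/def2-SVP in the gas phase, in electronic energy, between the separate, relaxed molecules of the two sides.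

What does a change of basis set alone do to these numbers? That single point gives a 19.7 kcal/mol barrier at B3LYP-D3(BJ)/6-31G(d)//B3LYP-D3(BJ)/def2-SVP in the gas phase, in electronic energy, above the separated molecules. From B3LYP-D3(BJ)/def2-SVP to B3LYP-D3(BJ)/6-31G(d)//B3LYP-D3(BJ)/def2-SVP the barrier, counted from the separated molecules, falls by 1.9 kcal/mol; both barriers are in electronic energy in the gas phase. For the reaction energy, the same single point has a -18.5 kcal/mol reaction energy at B3LYP-D3(BJ)/6-31G(d)//B3LYP-D3(BJ)/def2-SVP in the gas phase, in electronic energy, between the separate, relaxed molecules of the two sides.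

What remains to be known is the outcome at two levels with another functional and another basis set. The first of these supplies a 23.8 kcal/mol barrier at ωB97M-V/def2-TZVP//B3LYP-D3(BJ)/def2-SVP in the gas phase, in electronic energy, above the separated molecules. From B3LYP-D3(BJ)/def2-SVP to ωB97M-V/def2-TZVP//B3LYP-D3(BJ)/def2-SVP the barrier, counted from the separated molecules, rises by 2.2 kcal/mol; both barriers are in electronic energy in the gas phase. Its figure for the step as a whole is a -22.3 kcal/mol reaction energy at ωB97M-V/def2-TZVP//B3LYP-D3(BJ)/def2-SVP in the gas phase, in electronic energy, between the separate, relaxed molecules of the two sides.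

The remaining level brings a 24.0 kcal/mol barrier at ωB97X-D/6-311+G(d,p)//B3LYP-D3(BJ)/def2-SVP in the gas phase, in electronic energy, above the separated molecules. Across the whole step it has a -22.9 kcal/mol reaction energy at ωB97X-D/6-311+G(d,p)//B3LYP-D3(BJ)/def2-SVP in the gas phase, in electronic energy, between the separate, relaxed molecules of the two sides. From B3LYP-D3(BJ)/def2-SVP to ωB97X-D/6-311+G(d,p)//B3LYP-D3(BJ)/def2-SVP the barrier, counted from the separated molecules, rises by 2.4 kcal/mol; both barriers are in electronic energy in the gas phase.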